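The forecaster thought at once of a single shift around six atoms. The starting molecule is `CO[C:6](=[CH2:8])[O:9][CH2:5][C:1](C(F)(F)C(F)(F)F)=[CH2:7]`. In it C8 and C6 share a double bond, C6 carries a methoxy group and O9, O9 is joined to C5, C5 to C1, and C1 shares a double bond with C7. C1 also bears the pentafluoroethyl group. The product is `CO[C:6]([CH2:8][CH2:7][C:1](C(F)(F)C(F)(F)F)=[CH2:5])=[O:9]`.

What has to happen can be read from the two drawings. C8-C7 forms and O9-C5 breaks. C6-O9 rises to a double bond, and so does C5-C1. C8-C6 drops to a single bond, and C1-C7 does likewise.

How high would the climb be? The forecaster reasoned that the methoxy group on C6 would feed the breaking carbon-oxygen bond and the growing carbonyl group, and that this should make the climb easier than in a plain allyl vinyl ether. It thought that the pentafluoroethyl group would pull electron density out of the allyl part, and that this should add somewhat to the climb.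

How would the two bonds look at the top? The forecaster expected the carbon-oxygen bond to be stretched well beyond its resting length while the two methylene ends would still stand apart.

Where on the way would the top lie? The forecaster argued that the product would trade a carbon-oxygen single bond for a strong carbonyl group, so that the step should release energy. That should push the top toward the reactant side, it reasoned.

Now the calculation, beginning with geometry. The reacting atoms form a ring of six atoms at the saddle point, in a chair. The new bond is taken up first in this account: the optimised structure has C8-C7 measuring 2.30 Å at the transition state, against C8-C7 measuring 1.54 Å at the product end of the path. The blind forecast of 2.35 Å for C8-C7 at the transition state came out 0.05 Å too long, which counts as a hit.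

The other bond starts with O9-C5 measuring 1.43 Å at the reactant end of the path, and the saddle point shows O9-C5 measuring 1.74 Å at the transition state. For this distance, the forecast of 2.02 Å for O9-C5 came out 0.28 Å too long.

How far have the bonds changed there? A word on the measures: the bond orders are of Wiberg's kind, in the IAO basis and the charges are IAO charges, at B3LYP-D3(BJ)/def2-SVP. By these measures C8-C7 has made 33% of its change in bond order at the transition state, and O9-C5 has made 38% of its change in bond order. The four bonds that change only their order stand with a bond order of 1.27 for C6-O9, a bond order of 1.26 for C5-C1 and a bond order of 1.47 for C8-C6, beside a bond order of 1.53 for C1-C7. The computed structure carries a synchronicity of 0.92 at the transition state, and along the path the bonds change in one stage. The two forming and breaking bonds have made 36% of their change in bond order on average at the transition state. As to the place of the top, the blind forecast that the transition state would be early holds: the saddle point is early.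

What remains is the energy. The convention is this: energies are given in free energy (harmonic, 1 atm) at ωB97M-V/def2-TZVP//B3LYP-D3(BJ)/def2-SVP in the gas phase, unless something else is named, and a barrier is counted from the reactant at its lowest located minimum. The whole step comes with a reaction energy of -36.8 kcal/mol in free energy (harmonic, 1 atm) between the separate, relaxed molecules of the two sides at ωB97M-V/def2-TZVP//B3LYP-D3(BJ)/def2-SVP in the gas phase. A continuum of solvent was tried as well: going from the gas phase to the SMD (solvation model based on density) continuum model of acetonitrile at B3LYP-D3(BJ)/def2-SVP, in electronic energy, lowers the barrier, counted from the reactant at its lowest located minimum, by 1.1 kcal/mol. Across the methods, the barrier in free energy (harmonic, 1 atm) above the reactant at its lowest located minimum in the gas phase, always with the saddle point and the minima on both sides as optimised at B3LYP-D3(BJ)/def2-SVP, comes to 18.2 kcal/mol at B3LYP-D3(BJ)/def2-SVP, 16.3 kcal/mol at B3LYP-D3(BJ)/6-31G(d), 21.5 kcal/mol at M06-2X/6-311+G(d,p), 22.1 kcal/mol at M06-2X/def2-TZVP and 21.3 kcal/mol at ωB97M-V/def2-TZVP. On the height of the climb, the blind forecast of 26.5 kcal/mol for the barrier in free energy (harmonic, 1 atm) above the reactant at its lowest located minimum at ωB97M-V/def2-TZVP//B3LYP-D3(BJ)/def2-SVP in the gas phase came out 5.2 kcal/mol too high.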